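`CCN1CCC[C@H]1CN1COc2cc[c:1]([Br:4])cc2C1=O.[Cu:2]<-1(<-[n]2c(-c3cccc[n]13)cccc2)[N:3]1CCCC1=O`

The organic partner is an aryl bromide: bromine Br4 sits on C1 of a benzene ring fused to a six-membered ring that holds oxygen, a methylene, nitrogen and a carbonyl, and that ring nitrogen carries a methylene linked to a pyrrolidine ring with an ethyl group on its nitrogen. The step reads `CCN1CCC[C@H]1CN1COc2cc[c:1]([Br:4])cc2C1=O.[Cu:2]<-1(<-[n]2c(-c3cccc[n]13)cccc2)[N:3]1CCCC1=O>>[Cu:2]<-1([N:3]2CCCC2=O)([c:1]2ccc3OCN(C(=O)c3c2)C[C@@H]2CCCN2CC)(<-[n]2ccccc2-c2cccc[n]21)[Br:4]`. What happens here is the cleavage of an aryl-halogen bond at a neutral copper complex, an oxidative addition. As drawn, Cu2-C1 and Cu2-Br4 form while C1-Br4 breaks. The energies and coordinates come from OrbMol v2, a neural network potential. The two drawn molecules form one complex at the start; at the start the aryl halide lies beside the complex and is not bound to Cu2, so the barrier holds its whole approach. At the start Cu2 carries bipyridine and a deprotonated pyrrolidinone. The amide nitrogen N3 lies in a five-membered ring, beside its carbonyl carbon. In the drawing an arrow marks a bond for which the ligand gives both electrons. In the end form Cu2 carries C1, Br4, N3 and both bipyridine nitrogens.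

The forecaster saw the drawing, the kind of step, the method and a note on the starting form, but no number. The forecaster took the metal for a filled-shell copper centre, whose anionic amide nitrogen N3 pushed up the filled levels enough for a neutral complex to attack C1-Br4, while bipyridine withdrew some of that density. Oxidising the copper looked costly, for the contracted d-shell held its electrons tightly and the crowded product carried aryl, bromide, amide and both bipyridine nitrogens, with one bipyridine arm probably stretched, and the forecaster judged the step uphill. The forecaster noted that C1 lay para to the donating ring ether oxygen and meta to the weakly helpful carbonyl, and it judged the arene hardly activated. The pendant amine chain seemed too remote to offer anything beyond a weak attraction already present in the starting form, and the gas phase offered nothing to stabilise charge separation, so the forecaster set a stiff barrier. The saddle was pictured as late, with Cu2, C1 and Br4 in one triangle, Cu2-C1 almost formed and slightly longer than in the product, and C1-Br4 stretched well past its normal length.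

The calculation gives the geometry first, beginning with the bond that parts. At the transition state C1-Br4 is 2.32 Å; it is 1.90 Å in the first minimum and 2.87 Å in the second minimum. The guess of 2.20 Å for C1-Br4 at the saddle point lay 0.12 Å too short. At the saddle point Cu2-C1 is 2.00 Å, in the second minimum 1.90 Å. The forecast of 1.99 Å for Cu2-C1 in the transition structure proved 0.01 Å too short. At the transition state Cu2-Br4 is 2.33 Å, in the second minimum 2.30 Å. Cu2-N3 is 1.99 Å at the saddle point and 1.90 Å in the second minimum. At the saddle point the angle C1-Cu2-Br4 is 64°, in the second minimum 86°, and at the saddle point the angle N3-Cu2-C1 is 99°, in the second minimum 88°. OrbMol v2 aims to copy ωB97M-V/def2-TZVPD; a small network taught at this level on like steps corrected its electronic energies. All three points were computed with paired spins, as a singlet. Values are gas-phase electronic energy, counted from the starting minimum. The path demands a climb of 31.4 kcal/mol to the saddle point. Only one starting arrangement and conformer of the partners was followed. The guess for the barrier, 29.0 kcal/mol, turned out 2.4 kcal/mol too low. Counted from the start, the final form is 29.1 kcal/mol higher. The forecast of 14.0 kcal/mol for end minus start turned out 15.1 kcal/mol too low. The second minimum needs 2.3 kcal/mol for the reverse step. One barrier of the step, forward or back, lies near the error of the method. Just this step of the cycle was computed. At the end of this step one nitrogen of the chelating ligand is held only loosely by copper.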